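What sits at the reacting atoms can be read straight off the drawing: `CC(=O)O/[CH:7]=[CH:5]/COC/[CH:6]=[CH:8]/[CH:4]=[CH2:9]>>CC(=O)O[C@H:7]1[CH2:9][CH:4]=[CH:8][C@@H:6]2COC[C@@H:5]21`.

As drawn, from left to right, this step is an intramolecular Diels-Alder reaction.

The reactant is one open chain, with an acetate group at one end and a methylene group, C9, at the other. C7 carries the oxygen of the acetate group and is double-bonded to C5. C5 carries the link to the other half of the chain: a methylene group, an ether oxygen and a second methylene group lead from C5 to C6. C6 is double-bonded to C8, C8 is singly bonded to C4, and C4 is double-bonded to C9. The four carbons C6, C8, C4 and C9 make up the diene, and C7 and C5 are the alkene partner, tied to the diene by that three-atom link. The double bonds at C7 and at C6 are both drawn trans. C8 and C4 each carry one hydrogen and no other group, and C9 carries two hydrogens.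

Two new carbon-carbon single bonds are needed. C9-C7 forms between the methylene end of the diene and the carbon bearing the acetate group. C6-C5 forms between the two carbons that carry the link. In the same step, C9-C4 drops to a single bond, C8-C6 drops to a single bond, C7-C5 drops to a single bond, and C4-C8 rises to a double bond.

The product has a new six-membered carbon ring, fused to a new five-membered ring of four carbons and the ether oxygen. C5, C6 and C7 are drawn as stereocentres, and C7 keeps the acetate group.

Counted from the reactant at its lowest located minimum; in this class one molecule passes through the saddle point; all at B3LYP-D3(BJ)/def2-SVP in the gas phase, the geometries and harmonic frequencies too.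

Zero-point energy is what a molecule's vibrations keep at absolute zero; a barrier takes in its change from starting point to saddle point.

A correction of +0.6 kcal/mol leads from 23.8 kcal/mol in electronic energy to 24.4 kcal/mol with zero-point energy.

In the 338 reactions counted for this class the median correction is +0.8 kcal/mol, four in five from +0.4 kcal/mol to +1.1 kcal/mol.

A margin of 0.4 kcal/mol around the electronic barrier plus 0.8 kcal/mol took in at least four in five of these reactions: keep it for a further reaction.

Here: 23.8 kcal/mol plus 0.8 kcal/mol makes 24.6 kcal/mol, against 24.4 kcal/mol computed: 0.2 kcal/mol apart, inside the margin.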